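`Clc1ccc(/[CH:3]=[S+:4]/[O-:7])cc1.C[C:8]#[C:5]Br`

In the sulfine, C3 carries one hydrogen and a para-chlorophenyl ring and is doubly bonded to S4, which in turn bears O7. In the alkyne, C5 carries a bromine and C8 a methyl group. The step is drawn as `Clc1ccc(/[CH:3]=[S+:4]/[O-:7])cc1.C[C:8]#[C:5]Br>>C[C:8]1=[C:5](Br)[C@@H:3](c2ccc(Cl)cc2)[S:4][O:7]1`. The step drawn here, read from left to right, is a 1,3-dipolar cycloaddition of a sulfine (a thiocarbonyl oxide) to an alkyne. C3-C5 forms and O7-C8 forms, so C3, C5, C8, O7 and S4 close a ring of five atoms, and C3-S4 drops to a single bond while C5-C8 drops from a triple to a double bond.

The forecaster reasoned that the aryl ring on C3 would temper the reactivity of the dipole by conjugation. The forecaster judged that neither alkyne substituent would activate the triple bond strongly. It argued that the stiff triple bond would have to distort at the transition state. The forecaster concluded that the addition would face a real barrier. Two pi bonds should give way to two new sigma bonds, which should release much energy. The forecaster reasoned that the weak sulfur-oxygen single bond of the ring would pay back part of that gain. It thought that C3 would lose the conjugation of its aryl ring. The step should still be clearly exothermic.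

Unless something else is named, an energy here is an electronic energy at ωB97M-V/def2-TZVP on geometries from B3LYP-D3(BJ)/def2-SVP in the gas phase, and a barrier is counted from the separated molecules. The calculation finds a barrier of 17.8 kcal/mol in electronic energy above the separated molecules at ωB97M-V/def2-TZVP//B3LYP-D3(BJ)/def2-SVP in the gas phase. As for the height of that climb, the blind forecast of 22.0 kcal/mol for the barrier in electronic energy above the separated molecules at ωB97M-V/def2-TZVP//B3LYP-D3(BJ)/def2-SVP in the gas phase lies 4.2 kcal/mol over the calculated value.

The two partners also form a complex, a minimum at the reactant end of the path that offers a second starting point. From there the climb comes out as a barrier of 23.7 kcal/mol in electronic energy above the complex of the two partners at ωB97M-V/def2-TZVP//B3LYP-D3(BJ)/def2-SVP in the gas phase. Counted from the complex of the two partners the barrier in electronic energy at B3LYP-D3(BJ)/def2-SVP in the gas phase is 8.9 kcal/mol higher than counted from the separated molecules. Keep basis-set superposition in mind: with a double-zeta basis, partners that sit close use each other's basis functions, so the complex and the saddle point both come out a few kcal/mol too low relative to the separated molecules.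

Next comes the choice of method. With the saddle point and the minima on both sides kept as optimised at B3LYP-D3(BJ)/def2-SVP, the barrier in electronic energy above the separated molecules in the gas phase comes to 8.3 kcal/mol at B3LYP-D3(BJ)/def2-SVP, 12.4 kcal/mol at M06-2X/6-31G(d), 8.6 kcal/mol at PBE0-D3(BJ)/def2-SVP, 21.1 kcal/mol at ωB97X-D/def2-TZVP and 17.8 kcal/mol at ωB97M-V/def2-TZVP. Each method can then be set against the one that made the geometries. First, set against B3LYP-D3(BJ)/def2-SVP, M06-2X/6-31G(d)//B3LYP-D3(BJ)/def2-SVP raises the barrier, counted from the separated molecules, by 4.1 kcal/mol, both in electronic energy in the gas phase. Next, set against B3LYP-D3(BJ)/def2-SVP, PBE0-D3(BJ)/def2-SVP//B3LYP-D3(BJ)/def2-SVP moves the barrier, counted from the separated molecules, by 0.3 kcal/mol, which counts as about the same, both in electronic energy in the gas phase. Last, set against B3LYP-D3(BJ)/def2-SVP, ωB97X-D/def2-TZVP//B3LYP-D3(BJ)/def2-SVP raises the barrier, counted from the separated molecules, by 12.8 kcal/mol, both in electronic energy in the gas phase.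

The question left is where the step leads. The reaction has a -58.3 kcal/mol reaction energy in electronic energy between the separate, relaxed molecules of the two sides at ωB97M-V/def2-TZVP//B3LYP-D3(BJ)/def2-SVP in the gas phase. On the energy balance of the whole step, the blind forecast of -35.0 kcal/mol for the reaction energy in electronic energy between the separate, relaxed molecules of the two sides at ωB97M-V/def2-TZVP//B3LYP-D3(BJ)/def2-SVP in the gas phase lies 23.3 kcal/mol over the calculated value. The path shows a -52.4 kcal/mol reaction energy in electronic energy between the minima at the two ends of the path at ωB97M-V/def2-TZVP//B3LYP-D3(BJ)/def2-SVP in the gas phase. The step also has a -58.0 kcal/mol reaction energy in electronic energy between the minima at the two ends of the path at B3LYP-D3(BJ)/def2-SVP in the gas phase.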